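The question is how the step `CO[CH2:9][C@H:6](C#N)[O:7][C:2](SC)=[S:8]>>CO/[CH:9]=[CH:6]/C#N.CS[C:2](=[O:7])[SH:8]` runs along its path and how high its barrier stands. C6 bears the cyano group and O7, and O7 is bonded to C2, which also carries S8 and a methylthio group. C9 is bonded to C6 and bears a methoxy group and H9. The H9-S8 bond forms, and H9-C9 and C6-O7 break. C9-C6 rises to a double bond, O7-C2 rises to a double bond, and C2-S8 drops to a single bond. At the transition state the reacting atoms form a ring of six atoms. The step drawn here, read from left to right, is a Chugaev elimination.

From the structures one would expect S8 to reach back to H9 in a single cyclic event, so the path should run in one stage. The forecaster argued that the cyano group on C6 would disfavour positive charge there, and that the methoxy group on C9 would make H9 easier to move. The forecaster concluded that H9-C9 should change before C6-O7. The forecaster pictured H9 in flight at the transition state and C6-O7 lengthened but unbroken, so that state should be central. The forecaster expected a moderate barrier, since the thiocarbonyl sulfur should be a willing acceptor of hydrogen; it also reasoned that the conjugated alkene product would pull the barrier down.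

For the calculation, the level is B3LYP-D3(BJ)/def2-SVP in the gas phase, the energies are given in electronic energy and a barrier is counted from the minimum at the reactant end of the path, unless something else is named. Bond orders are Wiberg bond orders in the IAO basis and charges are IAO charges. Attention belongs on H9 and on C6-O7, and in the optimised path, once 4% of the stretch of the path in which the bonds change lies behind, the electronic energy at B3LYP-D3(BJ)/def2-SVP in the gas phase has come to 17.1 kcal/mol above the minimum at the reactant end of the path; H9-S8 measures 2.23 Å (bond order 0.05), H9-C9 measures 1.10 Å (0.88), C6-O7 measures 1.58 Å (0.82).

Where does the transition state lie? The transition state comes at 51% of the stretch of the path in which the bonds change. The blind forecast that the transition state would be central does not hold: judged by how far the bond changes have come, the transition state is early. At the transition state, H9-C9 is less advanced than C6-O7, and at the transition state, H9-C9 and H9-S8 are about equally far along. On the sequence of these bonds, the blind forecast that H9-C9 would change before C6-O7 along the path has the numbers leaning against it: they put C6-O7 ahead, though not by enough on every measure for a firm call. The forecast that the path would run in one stage holds: along the path the bonds change in one stage.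

How high is the barrier? The calculation finds a barrier of 41.8 kcal/mol at ωB97M-V/def2-TZVP//B3LYP-D3(BJ)/def2-SVP in the gas phase, in electronic energy, above the minimum at the reactant end of the path. Beside it stands a barrier of 33.6 kcal/mol at B3LYP-D3(BJ)/def2-SVP in the gas phase, in electronic energy, above the minimum at the reactant end of the path. The blind forecast of 32.0 kcal/mol for the barrier in electronic energy above the minimum at the reactant end of the path at B3LYP-D3(BJ)/def2-SVP in the gas phase proved 1.6 kcal/mol too low, which counts as a hit.

Return to H9-S8, H9-C9 and C6-O7 once more: once 76% of the stretch of the path in which the bonds change lies behind, the electronic energy at B3LYP-D3(BJ)/def2-SVP in the gas phase has come to 20.3 kcal/mol above the minimum at the reactant end of the path; H9-S8 measures 1.40 Å (bond order 0.81), H9-C9 measures 1.70 Å (0.14), C6-O7 measures 2.16 Å (0.08). From the point at 76% of that stretch the energy has 32.0 kcal/mol yet to fall to the minimum at the product end of the path. The step has a reaction energy of -11.7 kcal/mol at B3LYP-D3(BJ)/def2-SVP in the gas phase, in electronic energy, between the minima at the two ends of the path.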